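Notes to self on one step, forecast first and calculation second. The forecaster had the structures, the bonds that change, the level and the medium, and it saw no number of the calculation. So everything in its forecast comes from the drawing alone.

The step as drawn: `CO[c:1]1o[cH:2][cH:7][cH:4]1.FC(F)C[CH:8]=[O:3]>>CO[C@:1]12O[C@H:2]([CH:7]=[CH:4]1)[O:3][C@@H:8]2CC(F)F`.

The step drawn here, read from left to right, is a hetero-Diels-Alder reaction of a diene with a heterodienophile.

Then the players: partner A is `CO[c:1]1[cH:4][cH:7][cH:2]o1`, which bears C1, C2, C4 and C7, and partner B is `[O:3]=[CH:8]CC(F)F`, which bears O3 and C8.

Reading the drawing: the ring of partner A has five atoms, with the ring oxygen between C1 and C2, and with C7 and C4 completing it. C1 bears the methoxy group. In partner B, C8 is the aldehyde carbon, double-bonded to O3, and it carries the difluoroethyl chain. Two bonds form, C1-C8 and C2-O3, and the product is a bridged bicycle. In that product C4-C7 rises to a double bond, while C1-C4, C7-C2 and C8-O3 each drop to a single bond.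

From the structures one would expect the ring of partner A to be a reluctant diene, because that ring would have to surrender its stabilization. The forecaster judged the aldehyde a modest partner without an acid to activate it. The forecaster expected the methoxy group on C1 to help somewhat. It reasoned that the difluoroethyl group would make C8 more electrophilic, but that it would also stiffen the aldehyde. The barrier should come from a balance of these counteracting factors. With a weak partner and a ring stabilization to lose, the transition state should sit around the middle of the path. The forecaster expected C1-C8 to be near a typical partly formed bond. C2-O3 was expected to be notably longer.

Now the calculation. How long are the two contacts at the saddle point?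

The optimised structure has C1-C8 at 1.89 Å at the transition state; the forecast of 2.05 Å for C1-C8 was 0.16 Å too long.

The carbon-oxygen contact stands at C2-O3 at 2.05 Å; the forecast of 2.45 Å for C2-O3 was 0.40 Å too long.

For scale, the two bonds finish as C1-C8 at 1.58 Å at the product end of the path and C2-O3 at 1.45 Å.

How far have the bonds come? The bond orders are of Wiberg's kind, in the IAO basis and the charges are IAO charges, at B3LYP-D3(BJ)/def2-SVP. The saddle point carries a C1-C8 bond order of 0.54 at the transition state and a C2-O3 bond order of 0.34. C1-C8 has made 60% of its change in bond order, and C2-O3 has made 38% of its change in bond order. The two forming bonds have made 49% of their change in bond order on average.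

On the look of the saddle point: the blind forecast that the transition state would be central holds: this is a central transition state.

Along the path the bonds change in one stage, with a synchronicity of 0.78 at the transition state.

Inside the ring of partner A the calculation has a C4-C7 bond order of 1.60 at the transition state, a C1-C4 bond order of 1.16 and a C7-C2 bond order of 1.26. The carbonyl keeps a C8-O3 bond order of 1.36.

What about charge? Partner A has given up 0.33 e of charge at the transition state, and partner B has taken up 0.33 e of charge at the transition state. Atom by atom, O3 starts with a charge of -0.37 e on O3 at the reactant end of the path and then carries a charge of -0.49 e on O3 at the transition state. Its new partner C2 starts with a charge of -0.02 e on C2 at the reactant end of the path and then carries a charge of 0.17 e on C2 at the transition state.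

Energies next. The setting, unless another is named: electronic energy, ωB97X-D/def2-TZVP//B3LYP-D3(BJ)/def2-SVP, the gas phase, with a barrier measured from the separated molecules.

First the orbitals of the two partners: the gap from the HOMO of partner A to the LUMO of partner B at B3LYP-D3(BJ)/def2-SVP, 4.2 eV, is smaller than the gap from the HOMO of partner B to the LUMO of partner A at B3LYP-D3(BJ)/def2-SVP, 8.1 eV.

Then the price of reshaping them: the electronic distortion energy of partner A at B3LYP-D3(BJ)/def2-SVP in the gas phase, 29.4 kcal/mol, is larger than that of partner B, 19.0 kcal/mol.

Against that price stands an electronic interaction energy of -27.8 kcal/mol between the two distorted partners at the transition state at B3LYP-D3(BJ)/def2-SVP in the gas phase.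

Across the whole step the calculation has a reaction energy that comes to 0.7 kcal/mol between the separate, relaxed molecules of the two sides, in electronic energy at ωB97X-D/def2-TZVP//B3LYP-D3(BJ)/def2-SVP in the gas phase.

Finally the climb itself. The geometry's own method gives a 20.7 kcal/mol barrier above the separated molecules, in electronic energy at B3LYP-D3(BJ)/def2-SVP in the gas phase.

The figure to remember is a 25.6 kcal/mol barrier above the separated molecules, in electronic energy at ωB97X-D/def2-TZVP//B3LYP-D3(BJ)/def2-SVP in the gas phase.

The blind forecast of 27.0 kcal/mol for the barrier in electronic energy above the separated molecules at ωB97X-D/def2-TZVP//B3LYP-D3(BJ)/def2-SVP in the gas phase was 1.4 kcal/mol too high, which counts as a hit. With the geometries unchanged, a better level, ωB97M-V/def2-TZVP, gives this step a reaction energy of -3.8 kcal/mol. In electronic energy the step is therefore downhill, not uphill.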